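From the same two starting structures, the diene `C/[CH:3]=[CH:5]/[CH:9]=[CH:2]/C` and the aldehyde `C1COC([CH:7]=[O:4])O1`, two paths lead away. One goes by the name endo, the other by the name exo. The endo path is drawn as `C/[CH:3]=[CH:5]/[CH:9]=[CH:2]/C.C1COC([CH:7]=[O:4])O1>>C[C@H:3]1[CH:5]=[CH:9][C@@H:2](C)[O:4][C@H:7]1C1OCCO1`. The exo path is drawn as `C/[CH:3]=[CH:5]/[CH:9]=[CH:2]/C.C1COC([CH:7]=[O:4])O1>>C[C@H:3]1[CH:5]=[CH:9][C@@H:2](C)[O:4][C@@H:7]1C1OCCO1`.

What do the two paths share? The diene is a chain of four carbon atoms, joined C3 to C5, C5 to C9 and C9 to C2. C3-C5 and C9-C2 are drawn double, C5-C9 is drawn single, and a methyl group stands on C3 and another on C2. The aldehyde brings C7 and O4, joined by a double bond, and C7 also bears a five-membered ring with two oxygen atoms. Two bonds form on either path: C3-C7 and C2-O4. C7 meets one end of the chain and O4 meets the other, so a new ring closes, with five carbon atoms and one oxygen atom. C7-O4 drops to a single bond. C3-C5 drops to a single bond, C9-C2 drops to a single bond, and C5-C9 rises to a double bond. The methyl groups and the five-membered ring keep their bonds as drawn.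

In what, then, do the two products differ? The endo product is `C[C@@H:2]1[CH:9]=[CH:5][C@H:3](C)[C@H:7](C2OCCO2)[O:4]1` and the exo product is `C[C@@H:2]1[CH:9]=[CH:5][C@H:3](C)[C@@H:7](C2OCCO2)[O:4]1`. Read atom by atom, the two drawings part at one centre: C7 carries the opposite configuration, while C3 and C2 are drawn alike.

That leaves the open questions. What do the two transition states look like? How high is each barrier, and which path has the lower one? Do the two products differ in energy?

At each transition state the reacting atoms form a ring of six atoms, with the shape endo on the one path and exo on the other. Where on its path does each transition state stand? In the calculation, the transition state is central in both paths.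

How far have the bonds come at these two points? By bond order is meant the Wiberg bond order in the IAO basis, at B3LYP-D3(BJ)/def2-SVP. Both new bonds can now be followed on both paths: the two paths are about the same in the mean share of their change in bond order that the two forming bonds have made, the share of its change in bond order that C3-C7 has made and the share of its change in bond order that C2-O4 has made, all at the transition state.

How high, then, is each barrier? The energies come in here. The setting, unless another is named: electronic energy, ωB97M-V/def2-TZVP//B3LYP-D3(BJ)/def2-SVP, the gas phase, with a barrier measured from the separated molecules. For the two optimised transition states, from the endo path to the exo path the barrier in electronic energy above the separated molecules at ωB97M-V/def2-TZVP//B3LYP-D3(BJ)/def2-SVP in the gas phase goes up by 1.1 kcal/mol, from 16.9 kcal/mol to 18.0 kcal/mol. Set side by side, the endo path is favoured over the exo path, of the paths computed.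

And the products, with their opposite configuration at C7? The reaction energy in electronic energy between the separate, relaxed molecules of the two sides at ωB97M-V/def2-TZVP//B3LYP-D3(BJ)/def2-SVP in the gas phase on the endo path, -31.1 kcal/mol, and that on the exo path, -31.1 kcal/mol, are about the same.

What sets the two transition states apart? The pair of new bonds is the place to look. How evenly have C3-C7 and C2-O4 come on each path? The synchronicity at the exo transition state, 0.86, is larger than that at the endo transition state, 0.79.

Which of the two new bonds has come further on the endo path? At that saddle point, C3-C7 is further along than C2-O4 at the endo transition state.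

One question remains: how do the two barriers stand with the energies of the method that gave the geometries? The barrier in electronic energy above the separated molecules at B3LYP-D3(BJ)/def2-SVP in the gas phase on the endo path, 11.2 kcal/mol, and that on the exo path, 11.9 kcal/mol, are about the same.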